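`CC[C@@H]1[C@@H]([N+](=O)[O-])[C@@H:3]2[N:1]=[N:8][C@@:6]1(C)[N:9]=[N:7]2`

Two bonds have to break: C6-N9 and N7-C3. Both belong to the bicyclic reactant `CC[C@@H]1[C@@H]([N+](=O)[O-])[C@H:3]2[N:7]=[N:9][C@:6]1(C)[N:8]=[N:1]2`. Its bridgeheads are C3 and C6, and three bridges link them: N1 with N8, N7 with N9, and a pair of carbons, one bearing the nitro group and the other the ethyl group. C6 also carries a methyl group, and C3 a hydrogen.

What becomes of the remaining bonds? C6-N8 rises to a double bond. C3-N1 rises to a double bond. N1-N8 drops to a single bond. N9-N7 goes from the double bond of the reactant to the triple bond of the departing molecule `N#N`. The other product, `CC[C@H]1C(C)=NN=C[C@@H]1[N+](=O)[O-]`, is a six-membered ring that carries the methyl, ethyl and nitro groups.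

How high is the saddle point between these structures? Barriers are counted from the reactant at its lowest located minimum; unless something else is named they are given in electronic energy, in the gas phase, at ωB97M-V/def2-TZVP//B3LYP-D3(BJ)/def2-SVP. For this loss of nitrogen, the calculation arrives at a barrier in electronic energy above the reactant at its lowest located minimum at ωB97M-V/def2-TZVP//B3LYP-D3(BJ)/def2-SVP in the gas phase that comes to 11.4 kcal/mol.

Is that one number the whole answer? The same saddle point and the same minima can be evaluated by other methods. Across the four methods, keeping the structures of the saddle point and of the minima on both sides as B3LYP-D3(BJ)/def2-SVP gave them, the barrier in electronic energy above the reactant at its lowest located minimum in the gas phase is 8.6 kcal/mol at B3LYP-D3(BJ)/def2-SVP, 10.2 kcal/mol at M06-2X/6-311+G(d,p), 11.7 kcal/mol at ωB97X-D/def2-TZVP and 11.4 kcal/mol at ωB97M-V/def2-TZVP.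

What separates these values from the value of the method that supplied the geometries? Two comparisons answer this question directly. For the first of them, going from B3LYP-D3(BJ)/def2-SVP to M06-2X/6-311+G(d,p)//B3LYP-D3(BJ)/def2-SVP, in electronic energy in the gas phase, raises the barrier, counted from the reactant at its lowest located minimum, by 1.6 kcal/mol. For the second, going from B3LYP-D3(BJ)/def2-SVP to ωB97X-D/def2-TZVP//B3LYP-D3(BJ)/def2-SVP, in electronic energy in the gas phase, raises the barrier, counted from the reactant at its lowest located minimum, by 3.0 kcal/mol.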